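`CC[C:6]#[N+:9][O-:7].CO/[CH:2]=[CH:3]/C=O>>CC[C:6]1=[N:9][O:7][C@H:3](C=O)[C@H:2]1OC`

`Br[C:6]#[N+:9][O-:7].CO/[CH:2]=[CH:3]/C=O>>CO[C@H:2]1[C:6](Br)=[N:9][O:7][C@@H:3]1C=O`

As drawn, from left to right, either reaction is a 1,3-dipolar cycloaddition of a nitrile oxide to an alkene.

One swap separates the two: the ethyl member has an ethyl group on C6 of the nitrile oxide, and the bromo member has a bromine atom on that carbon. The nitrile oxide is a three-atom chain: C6 is triple-bonded to N9, which carries the formal plus charge, and N9 is singly bonded to O7, which carries the formal minus charge. The alkene partner is identical in both members: C2 bears a methoxy group, C3 bears an aldehyde group, and C2-C3 is the double bond between them. Two bonds form, C6-C2 and O7-C3. No bond breaks as drawn, while C6-N9 drops to a double bond and C2-C3 drops to a single bond. The varied group stands directly on a reacting atom: C6 is one end of the new C6-C2 bond. Each product is a five-membered ring running C6, N9, O7, C3, C2, with C6-N9 as its one double bond and no formal charges left. The ethyl group or bromine atom stays on C6, the methoxy group on C2 and the aldehyde group on C3, and both C2 and C3 are drawn as stereocentres.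

The zero of both barriers is the separated molecules; no lower barrier is named where the two lie within 1.0 kcal/mol; all barriers here are electronic energies in the gas phase; both levels use one set of geometries, optimised at B3LYP-D3(BJ)/def2-SVP.

At B3LYP-D3(BJ)/def2-SVP one finds a barrier of 11.2 kcal/mol for the ethyl member and of 8.7 kcal/mol for the bromo member: the bromo member has the lower barrier, by 2.5 kcal/mol.

The ethyl member's barrier stands at 16.7 kcal/mol and the bromo member's at 14.5 kcal/mol at ωB97M-V/def2-TZVP; the bromo member's is the lower by 2.2 kcal/mol.

The change from B3LYP-D3(BJ)/def2-SVP to ωB97M-V/def2-TZVP moves the ethyl member's barrier by +5.5 kcal/mol and the bromo member's by +5.8 kcal/mol; with its sign, as the bromo member's barrier less the ethyl member's, the gap reads -2.5 kcal/mol and then -2.2 kcal/mol: a move of 0.3 kcal/mol.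

Across 781 counted pairs of 884 reactions in this class, the same change of level moves a barrier by 4.8 kcal/mol in the median and a pair's gap by 0.3 kcal/mol, sizes without sign; eight of ten gaps move by 0.6 kcal/mol or less; 445 of the pairs have a gap that is called at B3LYP-D3(BJ)/def2-SVP: at ωB97M-V/def2-TZVP the order is kept in 409 of these, turned round in none and too close to call in 36; the count takes in this pair too.

When a further pair of the class is taken up, the gap at B3LYP-D3(BJ)/def2-SVP stands for the gap at ωB97M-V/def2-TZVP, give or take 0.6 kcal/mol in eight cases of ten; the barriers themselves move at least twice as far: 4.8 kcal/mol in the median against 0.3 kcal/mol; these numbers are on the change of level alone, not on how true either level is.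

The gap of this pair moves by 0.3 kcal/mol, which lies within the 0.6 kcal/mol that covers eight cases of ten; the bromo member has the lower barrier at B3LYP-D3(BJ)/def2-SVP and at ωB97M-V/def2-TZVP alike: the order holds.

How often such an estimate holds was counted on some computed cases of the class; for further cases it may hold less often.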